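The question is how high the barrier of this step lies, and what that number means beside the other values of the same saddle point. In `C=C[N:3]=[N+:7]=[N-:2].COC(=O)C[C:8]#[C:9]C>>C=C[n:3]1[n:7][n:2][c:9](C)[c:8]1CC(=O)OC`, N3 of the azide carries the vinyl group and N2 is its terminal nitrogen, while on the alkyne C9 carries a methyl group and C8 a methylene linked to the ester group. As drawn, from left to right, this step is a 1,3-dipolar cycloaddition of an azide to an alkyne. The new bonds are N3-C8 and N2-C9. The product holds a five-membered ring.

From these structures, the forecaster reasoned that the azide would have to bend and the alkyne to distort before the orbitals could interact well. It reasoned that the methyl group on C9 would be a weak donor, and that the methylene on C8 would insulate the ester group from the triple bond. It expected the vinyl group on N3 to stabilise the azide and so to add to the barrier. It expected an internal alkyne to meet more repulsion at the transition state than a terminal one. The forecaster concluded that the substituents would do nothing to ease the climb.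

On the reaction energy, the forecaster reasoned that two strong sigma bonds would more than repay one pi bond of the alkyne and one of the azide. It expected the new ring to add stabilisation of its own. It expected bare electronic energy to make the release appear larger. It expected the groups on neighbouring ring atoms to reduce the release.

Here the level is ωB97M-V/def2-TZVP//B3LYP-D3(BJ)/def2-SVP in the gas phase, energies are told in electronic energy and a barrier is measured from the separated molecules, save where something else is named. At the saddle point the calculation finds a 19.6 kcal/mol barrier in electronic energy above the separated molecules at ωB97M-V/def2-TZVP//B3LYP-D3(BJ)/def2-SVP in the gas phase. The blind forecast of 27.0 kcal/mol for the barrier in electronic energy above the separated molecules at ωB97M-V/def2-TZVP//B3LYP-D3(BJ)/def2-SVP in the gas phase proved 7.4 kcal/mol too high.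

Zero-point energy comes next, with a 20.8 kcal/mol barrier in electronic energy with zero-point energy above the separated molecules at ωB97M-V/def2-TZVP//B3LYP-D3(BJ)/def2-SVP in the gas phase. Enthalpy then yields a 20.2 kcal/mol barrier in enthalpy above the separated molecules at ωB97M-V/def2-TZVP//B3LYP-D3(BJ)/def2-SVP in the gas phase. The step to free energy brings a 34.3 kcal/mol barrier in free energy (harmonic, 1 atm) above the separated molecules at ωB97M-V/def2-TZVP//B3LYP-D3(BJ)/def2-SVP in the gas phase. At B3LYP-D3(BJ)/def2-SVP in the gas phase, free energy (harmonic, 1 atm) in place of electronic energy raises the barrier, counted from the separated molecules, by 14.7 kcal/mol.

The treatment of low modes after Grimme gives each vibration an entropy between that of a harmonic oscillator and that of a free rotor, the closer to the rotor the softer the vibration, while zero-point energy and enthalpy stay harmonic. That treatment gives a 34.5 kcal/mol barrier in free energy (low modes after Grimme, 1 atm) above the separated molecules at ωB97M-V/def2-TZVP//B3LYP-D3(BJ)/def2-SVP in the gas phase.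

The standard state is the remaining choice, and with the harmonic treatment it gives a 32.4 kcal/mol barrier in free energy (harmonic, 1 M) above the separated molecules at ωB97M-V/def2-TZVP//B3LYP-D3(BJ)/def2-SVP in the gas phase. With the low modes after Grimme, the same standard state gives a 32.6 kcal/mol barrier in free energy (low modes after Grimme, 1 M) above the separated molecules at ωB97M-V/def2-TZVP//B3LYP-D3(BJ)/def2-SVP in the gas phase.

What remains is where the step leads. The step ends with a reaction energy of -65.8 kcal/mol in electronic energy between the minima at the two ends of the path at ωB97M-V/def2-TZVP//B3LYP-D3(BJ)/def2-SVP in the gas phase. The same path shows a reaction energy of -63.5 kcal/mol in electronic energy between the minima at the two ends of the path at B3LYP-D3(BJ)/def2-SVP in the gas phase. The separated molecules show a reaction energy of -72.1 kcal/mol in electronic energy between the separate, relaxed molecules of the two sides at ωB97M-V/def2-TZVP//B3LYP-D3(BJ)/def2-SVP in the gas phase. The blind forecast of -58.0 kcal/mol for the reaction energy in electronic energy between the separate, relaxed molecules of the two sides at ωB97M-V/def2-TZVP//B3LYP-D3(BJ)/def2-SVP in the gas phase proved 14.1 kcal/mol too high.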